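How does the step `C[N:8]1[C:2](=[O:4])[C:1](=O)[CH:6]=[C:9]1c1ccccc1F>>C/[N:8]=[C:9](\c1ccccc1F)[CH:6]=[C:1]=O.[C-:2]#[O+:4]` run, bond by bond, and how high is its barrier?

The reactant is drawn as a five-membered ring. N8 carries a methyl group and is bonded to C2 and C9. C2 bears the carbonyl oxygen O4, and the neighbouring ring atom C1 bears a second carbonyl oxygen. C6 carries one hydrogen and a double bond to C9, and C9 also carries the fluorophenyl group. In the drawing, N8-C2 and C2-C1 break, and C2 leaves with O4. On the remaining chain, N8-C9 rises to a double bond, C1-C6 rises to a double bond and C6-C9 drops to a single bond. The methyl group stays on N8 and the fluorophenyl group stays on C9.

The step drawn here, read from left to right, is a loss of carbon monoxide from a pyrrole-2,3-dione to an imidoylketene.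

The forecaster reasoned that both bonds to C2 would break in one continuous event with one transition state. The forecaster expected C2-C1 to stretch first, since a link between two carbonyl carbons should be weak. It expected N8-C2 to lengthen later, since donation from the nitrogen lone pair into the C2 carbonyl should persist until C2 had largely left. The forecaster argued that the two single bonds lost would be offset by the new triple bond of carbon monoxide and the conjugated chain. It concluded that reactant and products should lie close in electronic energy, and that the transition state should be central. The forecaster inferred its barrier from the moderate heating that it assumed the step would need.

Unless something else is named, an energy here is an electronic energy at B3LYP-D3(BJ)/def2-SVP in the gas phase, and a barrier is counted from the minimum at the reactant end of the path. Bond orders are Wiberg bond orders in the IAO basis and charges are IAO charges.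

The atoms to watch are C2 and its neighbours N8 and C1. 1% into the stretch of the path in which the bonds change, the electronic energy at B3LYP-D3(BJ)/def2-SVP in the gas phase stands at 7.7 kcal/mol above the minimum at the reactant end of the path; N8-C2 is 1.42 Å long (bond order 1.08), C2-C1 is 1.70 Å long (0.79).

Where does the transition state lie? The transition state lies at 57% of the stretch of the path in which the bonds change. The blind forecast that the transition state would be central does not hold: judged by how far the bond changes have come at the transition state, 73% on average (under 40% early, over 60% late), the transition state is late; the per cent of the stretch says where it lies on the way, which is another measure.

Do N8-C2 and C2-C1 change together or one after the other? N8-C2 is half changed at 38% of the stretch of the path in which the bonds change, and C2-C1 is half changed at 41% of that stretch. The blind forecast that C2-C1 would change before N8-C2 along the path stays open: the calculation does not settle it.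

As for the shape of the profile, the forecast that the path would run in one stage holds: the path runs in one stage.

How high is the climb? The calculation gives a 43.1 kcal/mol barrier in electronic energy above the minimum at the reactant end of the path at ωB97M-V/def2-TZVP//B3LYP-D3(BJ)/def2-SVP in the gas phase. Next to it stands a 44.9 kcal/mol barrier in electronic energy above the minimum at the reactant end of the path at B3LYP-D3(BJ)/def2-SVP in the gas phase. The blind forecast of 32.0 kcal/mol for the barrier in electronic energy above the minimum at the reactant end of the path at B3LYP-D3(BJ)/def2-SVP in the gas phase was 12.9 kcal/mol too low.

Beyond the transition state, the bonds to read are again N8-C2 and C2-C1. 75% into the stretch of the path in which the bonds change, the electronic energy at B3LYP-D3(BJ)/def2-SVP in the gas phase stands at 43.6 kcal/mol above the minimum at the reactant end of the path; N8-C2 is 2.27 Å long (bond order 0.20), C2-C1 is 2.54 Å long (0.10). At 75% of that stretch the path is not yet at its end: the energy there lies 6.1 kcal/mol above the minimum at the product end of the path. The whole step comes to a reaction energy of 37.5 kcal/mol in electronic energy between the minima at the two ends of the path at B3LYP-D3(BJ)/def2-SVP in the gas phase. The blind forecast put reactant and products close in electronic energy, but at this level the step is more uphill than that. This step's reaction energy is better taken from ωB97M-V/def2-TZVP, which on the same geometries gives +28.4 kcal/mol.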